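Which bonds change in `c1cccc(C[C@@H](Oc2c(cc(cc2)Cl)Br)[C:3](=O)[O-:7])c1.C[CH2:1][Br:9]>>O(c1ccc(cc1Br)Cl)[C@H](Cc1ccccc1)[C:3]([O:7][CH2:1]C)=O.[Br-:9]`? O7-C1 forms and C1-Br9 breaks. In the substrate O7 is the charged oxygen on C3, and in the bromoethane C1 is the methylene carbon that bears Br9. The benzyl group and the aryl ether next to C3 are drawn unchanged on both sides, and Br9 stands alone as bromide in the products.

What happens here is a halide displacement at carbon by a carboxylate.

What has to be known before anyone quotes a barrier for this step? Which kind of energy is meant, and from which zero is it measured? One saddle point can carry several correct barriers.

Any number here needs its terms named: the scale is gas-phase electronic energy, from the separated molecules, unless said otherwise. Behind both geometries and energies stands a neural network potential, OrbMol v2.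

On those terms this step has an 8.6 kcal/mol barrier, in electronic energy, above the separate molecules. Is bare electronic energy enough for a sceptic? What does free energy make of the same saddle point? The treatment of low modes after Grimme gives each vibration an entropy between that of a harmonic oscillator and that of a free rotor, closer to the rotor the softer the vibration, while zero-point energy and enthalpy stay harmonic. Free energy (298 K and 1 atm, Grimme's treatment of low modes) in place of electronic energy lifts the barrier measured from the separated molecules by 13.6 kcal/mol. That leaves a 22.2 kcal/mol barrier, in free energy, above the separated molecules. The path began from a single starting conformer.

The zero needs the same scrutiny. Separated molecules are one choice, and the pair that the two partners form is the other. How far apart do those two zeros lie? From the two partners' complex the electronic barrier is 12.1 kcal/mol higher than from the separate molecules. The same saddle point then stands at a 20.7 kcal/mol barrier, in electronic energy, above the complex of both partners. Beside it stands a 21.4 kcal/mol barrier, in free energy, above the complex of both partners. The potential imitates ωB97M-V with def2-TZVPD.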